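`[N:3]1([C@@H:2](Cc2ccccc2)[C@@H](OC(=O)C)C[CH2:4]1)[C:1](=[O:7])[C@@H:6]([NH:5]C(OCc1ccccc1)=O)C(C)C`

Two ring carbons of a pyrrolidine sit on N3: C2, which carries a benzyl group, and C4, a plain ring methylene. The third bond from N3 runs to the carbonyl carbon C1, which also holds O7 and C6. That C6 is the alpha carbon of a valine unit, bearing an isopropyl group and N5, and N5 is capped as a benzyl carbamate. The ring carbon beside C2 holds an acetate. One drawing serves for both ends of the motion: `[N:3]1([C@@H:2](Cc2ccccc2)[C@@H](OC(=O)C)C[CH2:4]1)[C:1](=[O:7])[C@@H:6]([NH:5]C(OCc1ccccc1)=O)C(C)C`

The motion is a turn about the bond from carbon to nitrogen of a tertiary amide. The side of O7 is held by C2 in the starting form and by C4 in the final form. The source of both energies and geometries is a neural network potential, OrbMol v2.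

The forecaster treated C1-N3 as a proline-like amide bond, with a partial double bond that resisted twisting and no polar surroundings in the gas phase to support the ground form. Two features seemed likely to lower that barrier. Crowding between the branched C6 and the ring substituents strained the planar forms and eased on twisting, while the carbamate hydrogen on N5 could reach the lone pair that appeared on N3 at the saddle, as in proline peptides. The forecaster judged the end form the more crowded, with C2 and its benzyl group facing the isopropyl-bearing C6. Folding and contacts between the aromatic rings and the carbamate might recover part of that penalty, but the forecaster still placed the end somewhat above the start. At the saddle, lost resonance and a pyramidal N3 should stretch C1-N3 toward a single bond between an acyl carbon and an amine nitrogen.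

The potential mimics ωB97M-V with def2-TZVPD. Begin with the axis itself. In the starting form C1-N3 is 1.36 Å, at the top of the barrier 1.43 Å, in the final form 1.35 Å. The guess for the axis at the transition state, 1.45 Å, came out 0.02 Å too long. Now look at the shape around N3, where the three bonds meet. At the top of the barrier the angle sum at N3 comes to about 340°; it is 360° in the starting form and 358° in the final form. Follow O7 around the axis next, reading each ring carbon in turn. The torsion O7-C1-N3-C4 reads 75° at the top of the barrier, against about 170° in the starting form and about 5° in the final form. In the starting form the dihedral angle O7-C1-N3-C2 is about 0°, at the top of the barrier -53°, in the final form about 170°. At the top of the barrier both groups on N3 lean toward O7, one on each face of the carbonyl plane. The carbonyl and its bond to the valine unit come next. C1-O7 passes from 1.22 Å through 1.20 Å at the top of the barrier to 1.22 Å. In the starting form C1-C6 is 1.53 Å, at the top of the barrier 1.52 Å, in the final form 1.53 Å. Then look past C1 to the arm where the carbamate on N5 and the isopropyl group hang from C6. A turn about C1-C6 comes with the motion. The torsion N3-C1-C6-N5 goes from about -65° in the starting form to -50° at the top of the barrier and to about 85° in the final form.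

That leaves the energies. The scale is gas-phase electronic energy, from the starting minimum. The path crosses a saddle point 13.3 kcal/mol above the start. The barrier belongs to one initial conformer. For the barrier the forecast stood at 16.5 kcal/mol, 3.2 kcal/mol too high. The second minimum sits 8.9 kcal/mol below the first. For end minus start the guess was 2.0 kcal/mol, 10.9 kcal/mol too high. The same profile holds a barrier of 22.2 kcal/mol for the way back. Only one of the two ways over the top was followed.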